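I start with the bonds in `C[C:8]([CH3:5])=[CH:6][CH-:4][N+:9]#[C:2]c1cccc(F)c1>>C[C:8](=[CH2:5])/[CH:6]=[CH:4]\[N:9]=[CH:2]\c1cccc(F)c1`. H5-C5 has to break. H5-C2 has to form.

The step drawn here, read from left to right, is a [1,6] shift of hydrogen from a methyl group, cis to the dipole on the far carbon of the vinyl group, to the nitrile carbon of a C-vinyl nitrile ylide, giving a 2-azatriene.

Now I read the atoms. C5 is a methyl carbon on C8. C8 holds a second methyl group, and that one stays as it is. C8 is double-bonded to C6, C6 is joined to C4, and C4 carries the formal negative charge. C4 is joined to N9, which carries the formal positive charge. N9 is triple-bonded to C2, and C2 bears the aryl ring with a fluorine meta to that link. In the product, C2 holds the former H5 and the formal charges are gone. The chain has to change as well: C5-C8 rises to a double bond, C8-C6 drops to a single bond, C6-C4 rises to a double bond, and N9-C2 drops to a double bond.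

I have my questions. How long are the two bonds to H5 at the saddle point? How far has each come? What charge does H5 carry on its way? How high is the climb, and where does the step end?

I take the lengths now. The breaking bond begins with H5-C5 at 1.11 Å at the reactant end of the path. The forming bond ends with H5-C2 at 1.10 Å at the product end of the path. The saddle point has 1.44 Å for H5-C2 and 1.30 Å for H5-C5 at the transition state. It also has a single imaginary frequency of 1093i cm-1.

Next comes progress. By bond order is meant the Wiberg bond order in the IAO basis, by charge the IAO charge, at B3LYP-D3(BJ)/def2-SVP. The saddle point holds a bond order of 0.39 for H5-C2 at the transition state and a bond order of 0.54 for H5-C5. H5-C2 has made 42% of its change in bond order, and H5-C5 has made 43% of its change in bond order. Which of the two has come further? At the transition state, H5-C5 and H5-C2 are about equally far along.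

What about the chain? The methyl end has a bond order of 1.24 for C5-C8 at the transition state and a bond order of 1.53 for C8-C6. The nitrogen end has a bond order of 1.30 for C6-C4 and a bond order of 1.44 for C4-N9.

Now H5 itself. It starts with a charge of 0.14 e on H5 at the reactant end of the path and then has a charge of 0.13 e on H5 at the transition state. The carbon it departs from goes with a charge of -0.40 e on C5 at the reactant end of the path and a charge of -0.36 e on C5 at the transition state. The carbon it reaches goes with a charge of -0.08 e on C2 at the reactant end of the path and a charge of 0.01 e on C2 at the transition state.

Where does this point lie between the two ends? The transition state is central, and the path runs in one stage.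

I turn to the height. Unless something else is named, an energy here is an electronic energy at ωB97M-V/def2-TZVP on geometries from B3LYP-D3(BJ)/def2-SVP in the gas phase and a barrier is counted from the minimum at the reactant end of the path. The calculation gives a barrier of 13.7 kcal/mol above the minimum at the reactant end of the path, in electronic energy at ωB97M-V/def2-TZVP//B3LYP-D3(BJ)/def2-SVP in the gas phase.

Where does the step end? The two ends are separated by a reaction energy of -23.9 kcal/mol between the minima at the two ends of the path, in electronic energy at ωB97M-V/def2-TZVP//B3LYP-D3(BJ)/def2-SVP in the gas phase.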